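`Clc1ccc([C:1]#[N+:9][S-:2])cc1.CS[C:7]#[CH:4]>>CS[c:7]1[c:1](-c2ccc(Cl)cc2)[n:9][s:2][cH:4]1`

`Clc1ccc([C:1]#[N+:9][S-:2])cc1.C[C:7]#[CH:4]>>C[c:7]1[c:1](-c2ccc(Cl)cc2)[n:9][s:2][cH:4]1`

Each of the two reactions drawn here, read from left to right, is a 1,3-dipolar cycloaddition of a nitrile sulfide to an alkyne.

Single change between the two: the group on C7 of the alkyne. The methylthio member has a methylthio group there, attached through its own sulfur, and the methyl member has a methyl group there. Everything else in the drawings is the same. The shared reactant is the nitrile sulfide: C1 triple-bonded to N9, N9 bonded to S2, with the formal plus charge on N9 and the formal minus charge on S2. C1 carries a benzene ring with chlorine para to it. The other reactant is a terminal alkyne, C7 triple-bonded to C4, with one hydrogen on C4. For both members the same bonds form: C1-C7 and S2-C4. Nothing drawn breaks. C1-N9 and C7-C4, triple bonds in the reactants, end up as ring bonds in the product. Note for later: the varied group sits directly on C7, an atom that gains a new bond, with no atom in between. Each product is an isothiazole, a five-membered ring running S2, N9, C1, C7, C4. C1 keeps the chlorophenyl ring, C4 keeps its hydrogen, and C7 keeps the varied group: methylthio in the methylthio member's product, methyl in the methyl member's.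

Either member's barrier starts from the separated molecules; no lower barrier is named where the two lie within 1.0 kcal/mol; every barrier below is an electronic energy at B3LYP-D3(BJ)/def2-SVP; no structure is optimised anew in the solvent model: the geometries are the gas-phase ones.

The methylthio member's barrier stands at 5.7 kcal/mol and the methyl member's at 9.9 kcal/mol in the gas phase; the gap is 4.2 kcal/mol, and the lower barrier is the methylthio member's.

In a conductor-like polarizable continuum model of toluene the calculation gives 7.0 kcal/mol for the methylthio member and 11.2 kcal/mol for the methyl member; between the two lies a gap of 4.2 kcal/mol, the methylthio member being the lower.

The barriers move by +1.3 kcal/mol for the methylthio member and by +1.3 kcal/mol for the methyl member between the gas phase and the conductor-like model of toluene; the gap, the methyl member's barrier less the methylthio member's, stays at +4.2 kcal/mol: unchanged to the tenth.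

With 383 pairs of 291 reactions of this class counted, a single barrier moves by a median of 1.2 kcal/mol, the gap of a pair by a median of 0.1 kcal/mol, signs left aside; eight of ten gaps stay within 0.3 kcal/mol; 134 of the pairs have a gap that is called in the gas phase: in the conductor-like model of toluene the order is kept in 121 of these, turned round in none and too close to call in 13; this pair is one of those counted.

Where a further pair of the class comes in, the gap in the gas phase carries over to the conductor-like model of toluene as it is, within 0.3 kcal/mol in eight cases of ten; against a gap's 0.1 kcal/mol, a barrier's own median move is 1.2 kcal/mol: twice as much or more; these numbers leave aside how near the continuum model comes to the truth.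

This pair's gap moves by 0.0 kcal/mol, within the allowance of 0.3 kcal/mol; the order of the two holds, with the methylthio member the lower in the gas phase as in the conductor-like model of toluene.

How often such an estimate holds was counted on some computed cases of the class; for further cases it may hold less often.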